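In `N#C[C:7]#[C:8][CH2:1][B:5]1OCCO1.CC[CH:6]=[O:4]>>CC[C@H:6]([C:7](C#N)=[C:8]=[CH2:1])[O:4][B:5]1OCCO1`, B5 sits in a five-membered ring with two oxygen atoms and carries the methylene carbon C1. C1 is joined to C8, one end of a triple bond, and C7, the other end of that triple bond, carries a cyano group. On the other side, C6 is a carbonyl carbon with an ethyl group and a hydrogen atom, and O4 is its oxygen. Partner A is `N#C[C:7]#[C:8][CH2:1][B:5]1OCCO1`, which bears C1, B5, C7 and C8, and partner B is `CC[CH:6]=[O:4]`, which bears O4 and C6. As drawn, from left to right, this step is a propargylboration of an aldehyde, in which the far end of the triple bond takes the carbonyl carbon over a ring of six.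

The drawn structures name the bonds at stake: C7-C6 and B5-O4 form, and C1-B5 breaks. C8-C1 rises to a double bond, O4-C6 drops to a single bond, and C7-C8 is drawn double on the product side. The new carbon-carbon bond lands on the carbon that bears the cyano group, and the carbonyl oxygen ends up on boron. Several questions stay open. Which partner gives electrons to which? Do all these changes belong to one stage? Which bond moves ahead of the others, and how high is the climb?

The frontier orbitals speak to the first question: the gap from the HOMO of partner B to the LUMO of partner A at B3LYP-D3(BJ)/def2-SVP, 6.0 eV, is smaller than the gap from the HOMO of partner A to the LUMO of partner B at B3LYP-D3(BJ)/def2-SVP, 6.8 eV. As for the course of the path, the path runs in one stage. At the transition state the atoms C7, C6, O4, B5, C1 and C8 form a ring of six. This saddle point, with a single imaginary frequency of 348i cm-1, shows lengths of 2.21 Å for C7-C6 and 1.50 Å for B5-O4 and 1.83 Å for C1-B5 at the transition state.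

How far has each bond come at this point? Bond orders are Wiberg bond orders in the IAO basis and charges are IAO charges, at B3LYP-D3(BJ)/def2-SVP. B5-O4 has made 67% of its change in bond order at the transition state, C1-B5 has made 40% of its change in bond order, and C7-C6 has made 30% of its change in bond order. The remaining bonds of the ring stand with C7-C8 with a bond order of 2.26, C8-C1 with a bond order of 1.35 and O4-C6 with a bond order of 1.39. In sequence, along the path B5-O4 changes before C7-C6, and along the path B5-O4 changes before C1-B5. Along the path C1-B5 and C7-C6 change together. This is a central transition state, and the three forming and breaking bonds have made 46% of their change in bond order on average at the transition state.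

What remains is the energy of the climb and of the end point. The setting, unless another is named: electronic energy, PBE0-D3(BJ)/def2-TZVP//B3LYP-D3(BJ)/def2-SVP, the gas phase, with a barrier measured from the separated molecules. The calculation gives a 5.4 kcal/mol barrier at PBE0-D3(BJ)/def2-TZVP//B3LYP-D3(BJ)/def2-SVP in the gas phase, in electronic energy, above the separated molecules. The optimised structure has C7-C6 measuring 1.54 Å at the product end of the path and B5-O4 measuring 1.35 Å. The calculation places the end of the step at a -39.1 kcal/mol reaction energy at PBE0-D3(BJ)/def2-TZVP//B3LYP-D3(BJ)/def2-SVP in the gas phase, in electronic energy, between the separate, relaxed molecules of the two sides.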